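`O=[C:1]1[CH2:4][C@@H:8](c2cccc(Cl)c2)[O:5]1>>O=[C:1]=[O:5].Clc1cccc([CH:8]=[CH2:4])c1`

`CCC[C@H:8]1[CH2:4][C:1](=O)[O:5]1>>CCC[CH:8]=[CH2:4].O=[C:1]=[O:5]`

The two reactions shown share their class: either one, taken from left to right as drawn, is a loss of carbon dioxide from a beta-lactone ([2+2] cycloreversion to an alkene).

One thing separates the two drawings: the group on C8, a 3-chlorophenyl group in the 3-chlorophenyl member and a propyl group in the propyl member. On the left-hand side of each reaction stands a single molecule, a beta-lactone with a four-membered ring. That ring runs from C1 to C4, on to C8, on to O5 and back to C1. C1 is the carbonyl carbon, C4 is a methylene carbon, and C8 carries one hydrogen and the group. On the right-hand side stand two separate molecules: carbon dioxide, which holds C1 and O5, and an alkene, which holds C4 and C8. The bond changes are the same in both members. C4-C1 breaks and C8-O5 breaks. C4-C8 rises to a double bond, and O5-C1 rises to a double bond. On each side of the arrow the group is bonded directly to C8, an atom whose bonds change. The chlorine of the 3-chlorophenyl group stands further off, on the benzene ring, meta to the ring carbon attached to C8. The propyl group is attached to C8 by the end of its three-carbon chain.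

Reactants and products keep their gas-phase structures, and the solvent model is applied to these in a single-point calculation; lower means more negative or less positive, and a lower member is named only where the two differ by more than 1.0 kcal/mol; right-hand side less left-hand side, taken between the separate, relaxed molecules of the two sides: that is either member's reaction energy; what is compared throughout is the electronic reaction energy at B3LYP-D3(BJ)/def2-SVP.

In the gas phase the reaction energy of the 3-chlorophenyl member is -11.6 kcal/mol and that of the propyl member -6.9 kcal/mol; the two differ by 4.7 kcal/mol, with the 3-chlorophenyl member the lower.

The 3-chlorophenyl member has a reaction energy of -9.0 kcal/mol in a conductor-like polarizable continuum model of acetonitrile, the propyl member one of -3.3 kcal/mol; the difference comes to 5.7 kcal/mol, and the lower value belongs to the 3-chlorophenyl member.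

The difference, the propyl member's reaction energy less the 3-chlorophenyl member's, is itself a reaction energy: that of a formal exchange, the propyl member's reaction run forwards and the 3-chlorophenyl member's run backwards.

Between the gas phase and the conductor-like model of acetonitrile the shifts in reaction energy are +2.6 kcal/mol for the 3-chlorophenyl member, +3.6 kcal/mol for the propyl member; that takes the difference from +4.7 kcal/mol to +5.7 kcal/mol: a change of 1.0 kcal/mol.

For 196 pairs from 106 reactions of the class, the median shift of a reaction energy is 2.7 kcal/mol in size, the median change of a difference 0.6 kcal/mol; eight in ten differences change by 1.0 kcal/mol or less; ranking is possible in the gas phase for 140 pairs: in the conductor-like model of acetonitrile the ranking comes out the same in 120, opposite in none, too close to call in 20; this pair is part of that count.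

For a pair of the class that was not counted, carry the difference in the gas phase over unchanged; eight times out of ten the difference in the conductor-like model of acetonitrile lies within 1.0 kcal/mol of that; of the 140 ranked pairs the ranking survives in 120; the 0.6 kcal/mol of a difference compares with 2.7 kcal/mol for a reaction energy on its own: at least double; the counts compare one setting with the other and give no verdict on the continuum model.

Held against that rule, this pair's difference changes by 1.0 kcal/mol, within the rule's 1.0 kcal/mol; and the 3-chlorophenyl member keeps the lower reaction energy from the gas phase to the conductor-like model of acetonitrile.

How often such an estimate holds was counted on some computed cases of the class; for further cases it may hold less often.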